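The forecaster could see the two drawn molecules, the list of bonds that change, and the method to be used. It could see no length, no energy and no charge from the calculation. The whole reaction is `CC[C:9](C)=[N+:3]=[N-:6].C[C:7]#[C:2]C=O>>CC[C@@:9]1(C)[N:3]=[N:6][C:2](C=O)=[C:7]1C`, and partner A is `CC[C:9](C)=[N+:3]=[N-:6]`, which bears N3, N6 and C9, and partner B is `C[C:7]#[C:2]C=O`, which bears C2 and C7.

What do the drawings alone say? C9 carries an ethyl and a methyl group and is joined to N3, which is joined to the terminal N6. C7 carries a methyl group, and C2 carries the aldehyde group. C9-C7 forms and N6-C2 forms, so a ring of five atoms closes in the product `CC[C@@]1(C)N=NC(C=O)=C1C`.

Which end of each molecule would reach for which? The forecaster reasoned that the two alkyl groups on C9 make this carbon the nucleophilic end of its molecule. It reasoned that the aldehyde group pulls electron density out of the triple bond and leaves C7 as the electrophilic site. The forecaster concluded that donation into the alkyne should carry the carbon-carbon contact ahead of the nitrogen-carbon contact. C9-C7 was therefore expected to be clearly shortened at the saddle point, while N6-C2 was expected to remain long. The forecaster thought that the nitrogen end would close only as the transferred charge flows back. It also expected the methyl group on C7 to stretch the carbon-carbon distance a little.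

How high would the climb be, and where would its top lie? The forecaster argued that the good pairing of the two molecules and a large release of energy should keep the barrier low. It expected a transition state whose geometry would stand closer to the partners than to the ring.

Now the geometry. The optimised saddle point has C9-C7 measuring 2.18 Å at the transition state. On this distance, the forecast of 2.15 Å for C9-C7 came out 0.03 Å too short, which counts as a hit.

The second contact comes next, and the same structure shows N6-C2 measuring 2.47 Å. The forecast of 2.65 Å for N6-C2 came out 0.18 Å too long.

How far have the two bonds come? For what follows, bond orders are Wiberg bond orders in the IAO basis and charges are IAO charges, at B3LYP-D3(BJ)/def2-SVP. By that count C9-C7 has made 33% of its change in bond order at the transition state, and N6-C2 has made 16% of its change in bond order. Where the saddle point lies on the path is then settled: the blind forecast that the transition state would be early holds: this is an early transition state.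

What remains is the height. As a convention, the level is ωB97M-V/def2-TZVP//B3LYP-D3(BJ)/def2-SVP in the gas phase and the energies are given in free energy (harmonic, 1 M), unless something else is named; a barrier is counted from the complex of the two partners. The calculation finds a barrier in free energy (harmonic, 1 M) above the complex of the two partners at ωB97M-V/def2-TZVP//B3LYP-D3(BJ)/def2-SVP in the gas phase that comes to 16.0 kcal/mol. For this quantity, the blind forecast of 17.0 kcal/mol for the barrier in free energy (harmonic, 1 M) above the complex of the two partners at ωB97M-V/def2-TZVP//B3LYP-D3(BJ)/def2-SVP in the gas phase came out 1.0 kcal/mol too high, which counts as a hit.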